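Bonds to make and break in `CN1[CH2:6][CH:8]=[C:7](C(F)F)[CH2:3]1>>Cn1[cH:6][cH:8][c:7](C(F)F)[cH:3]1.[H][H]`: H6-H3 forms, H6-C6 breaks and C3-H3 breaks. As drawn, from left to right, this step is a loss of dihydrogen from a five-membered ring (a 1,4-elimination across the ring).

The reactant `CN1[CH2:6][CH:8]=[C:7](C(F)F)[CH2:3]1` is a ring of five atoms: the nitrogen, C6, C8, C7 and C3, closed by the nitrogen's bonds to C6 and C3. The nitrogen carries a methyl group outside the ring, which makes it a tertiary amine with no hydrogen of its own. C6 and C3 are the two ring methylene carbons, each bonded to the nitrogen and each bearing two hydrogens as drawn. H6 is one of the pair on C6, and H3 is one of the pair on C3. C8 and C7 are the alkene carbons, joined by the one double bond of the ring. C8 bears a single hydrogen and is bonded to C6. C7 bears the difluoromethyl group and no hydrogen, and it is bonded to C3. The carbons that lose hydrogen, C6 and C3, are linked through the nitrogen on one side of the ring and through C8 and C7 on the other.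

H6 and H3 leave as one molecule, `[H][H]`. In the same step C6-C8 rises to a double bond, C7-C3 rises to a double bond, and C8-C7 drops to a single bond. New in the pyrrole `Cn1[cH:6][cH:8][c:7](C(F)F)[cH:3]1` are these two ring double bonds, with one hydrogen left on each of C6, C8 and C3, and the difluoromethyl group still on C7.

Both barriers are electronic energies in the gas phase, counted from the reactant at its lowest located minimum, on geometries from B3LYP-D3(BJ)/def2-SVP. From B3LYP/def2-SVP to B3LYP-D3(BJ)/def2-SVP this step's barrier goes from 47.5 kcal/mol to 46.0 kcal/mol: by -1.5 kcal/mol. In its class, 149 steps computed alike, the same change comes to -1.5 kcal/mol in the median and to between -2.1 kcal/mol and -0.9 kcal/mol in eight of ten: this step lies inside that span. Add the class's median to a barrier at B3LYP/def2-SVP: in eight of ten or more of these steps the sum lay within 0.6 kcal/mol of the barrier at B3LYP-D3(BJ)/def2-SVP; on a next step of the class allow for as much. On this step itself 47.5 kcal/mol with the median added gives 46.0 kcal/mol, 0.0 kcal/mol from the 46.0 kcal/mol at B3LYP-D3(BJ)/def2-SVP: within that allowance.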